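On seeing `[CH2:9]=[CH:3][CH2:6][O:5][c:8]1ccc[c:2](SC)[cH:1]1` and `[CH2:6]=[CH:3][CH2:9][C@@H:1]1[C:8](=[O:5])C=CC=[C:2]1SC`, the forecaster thought of an allyl group that would wander from oxygen to the neighbouring ring carbon in one pericyclic shift. What the drawn structures show is plain enough. O5 carries the allyl chain through C6, and the ring carbon C1 stands between C8, which bears O5, and C2, which bears the methylthio group. O5-C6 breaks. C1-C9 forms. In the product C1 is tetrahedral, and C8 with O5 makes a carbonyl group.

How high should the climb be? The forecaster reasoned that the step would cost the ring its cyclic conjugation, and it expected a barrier above that of an open-chain allyl vinyl ether for this reason. The forecaster judged the effect of the methylthio group on the barrier to be slight. The path asked for passes through a boat of six reacting atoms. The forecaster expected the boat to suffer from eclipsing and from a poorer alignment of the allyl end with C1, so that it should lie above the chair. It reasoned from an assumed chair value upward to its figure for the boat.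

How long should the two changing bonds be at the saddle point? The forecaster pictured the boat as a more open arrangement than the chair would be. It expected the carbon-oxygen bond to be stretched and the carbon-carbon bond to be still long.

Where on the path should the saddle point stand? The forecaster thought that the oxygen bond would be about midway through breaking and that the carbon bond would be only partly made. It concluded that the geometry should be balanced between the two ends.

Now the geometry of the optimised structures. The new carbon-carbon contact comes out with C1-C9 at 2.27 Å at the transition state, against C1-C9 at 1.57 Å at the product end of the path. The blind forecast of 2.30 Å for C1-C9 at the transition state was 0.03 Å too long, which counts as a hit.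

The ether bond is next. The minimum has O5-C6 at 1.42 Å at the reactant end of the path, and the saddle point has O5-C6 at 2.14 Å at the transition state. On this distance, the forecast of 1.95 Å for O5-C6 was 0.19 Å too short.

How far have the bonds come in electronic terms? A convention is needed for that: by bond order is meant the Wiberg bond order in the IAO basis, by charge the IAO charge, at B3LYP-D3(BJ)/def2-SVP. The saddle point shows a C1-C9 bond order of 0.34 at the transition state and an O5-C6 bond order of 0.28. Around the six-membered ring of reacting atoms the calculation finds a C8-O5 bond order of 1.44, a C6-C3 bond order of 1.51 and a C3-C9 bond order of 1.44. On the side of the carbocycle stand a C1-C8 bond order of 1.19 and a C2-C1 bond order of 1.24; C2-C1 is the changing bond that lies outside the ring of reacting atoms.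

Expressed as progress, C1-C9 has made 36% of its change in bond order, and O5-C6 has made 70% of its change in bond order. As for the sequence, along the path C1-C9 lags behind O5-C6, and the path has a single stage.

The charge on oxygen can be followed along the same stretch. The computed values are -0.33 e on O5 at the reactant end of the path and -0.46 e on O5 at the transition state.

Where does that place the saddle point? On average the two forming and breaking bonds stand at 53% of their change in bond order. Regarding its position, the blind forecast that the transition state would be central holds: this is a central transition state.

What remains is the energy. For this, energies are given in electronic energy at ωB97X-D/def2-TZVP//B3LYP-D3(BJ)/def2-SVP in the gas phase, unless something else is named, and a barrier is counted from the minimum at the reactant end of the path. The dienone end of the path is reached with a reaction energy in electronic energy between the minima at the two ends of the path at ωB97X-D/def2-TZVP//B3LYP-D3(BJ)/def2-SVP in the gas phase that comes to 6.8 kcal/mol. The climb to the boat saddle point comes out as a 42.3 kcal/mol barrier in electronic energy above the minimum at the reactant end of the path at ωB97X-D/def2-TZVP//B3LYP-D3(BJ)/def2-SVP in the gas phase. The blind forecast of 38.0 kcal/mol for the barrier in electronic energy above the minimum at the reactant end of the path at ωB97X-D/def2-TZVP//B3LYP-D3(BJ)/def2-SVP in the gas phase was 4.3 kcal/mol too low.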